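`C[C:8](C)(N[C:7](N)=[O:9])[C:4](=O)O`

The bonds at stake are C8-C7, C4-O9, C8-C4 and C7-O9, in this reaction: `C[C:8](C)(N[C:7](N)=[O:9])[C:4](=O)O>>C[C:8]1(C)N[C@:7]1(N)[O:9][C:4](=O)O`. In this step, as in every member of its class, a carbon-carbon bond forms, a carbon-oxygen bond forms, a carbon-carbon bond breaks and a carbon-oxygen double bond becomes a single bond; the members are steps that start from one molecule, all from two public data sets and recomputed here. For the class it counts which bonds change and which of them share an atom, nothing else in the molecule; no member has more than 10 non-hydrogen atoms.

Start with the reactant, which is a carboxylic acid and a urea in one molecule. C8 is a quaternary carbon: it carries two methyl groups, the urea nitrogen and C4. C4 is the carboxylic acid carbon, with its doubly bound oxygen and its hydroxyl group. The urea nitrogen bears one hydrogen and links C8 to C7. C7 is the urea carbon: it bears that nitrogen, a terminal amino group and O9, the carbonyl oxygen, held by a double bond. C8 and C7 are joined through the nitrogen alone. The path from O9 to C4 in the drawing runs through C7, the nitrogen and C8.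

Now the changes. C8-C4 breaks and C4-O9 forms, which moves the carboxyl carbon from C8 onto O9. C8-C7 forms, and C7-O9 drops to a single bond. At the saddle point the reacting atoms form a ring of four atoms: C8, C7, O9 and C4.

New in the product is a ring of three atoms, an aziridine made of C8, C7 and the nitrogen. C7 now bears four single bonds, to C8, the ring nitrogen, the amino group and O9, and is drawn as a stereocentre. C4 now carries three oxygens, O9 among them, and has lost its carbon neighbour.

Barriers from the minimum at the reactant end of the path, in electronic energy, in the gas phase, on geometries optimised at B3LYP-D3(BJ)/def2-SVP. 88.4 kcal/mol at B3LYP-D3(BJ)/def2-SVP, 94.8 kcal/mol at ωB97M-V/def2-TZVP: this step's barrier moves by +6.4 kcal/mol between the two. For that change the class's median is -0.3 kcal/mol over 119 steps computed alike; eight of ten lie between -3.0 kcal/mol and +3.2 kcal/mol; this step lies over the upper end of that span. In the median the class hardly moves, by -0.3 kcal/mol: what matters is the allowance; take the barrier at B3LYP-D3(BJ)/def2-SVP of a next step computed alike and add the median of its class; the barrier at ωB97M-V/def2-TZVP should lie within 3.5 kcal/mol of that: eight of ten or more of the counted steps lay inside. This step itself: 88.4 kcal/mol at B3LYP-D3(BJ)/def2-SVP against 94.8 kcal/mol at ωB97M-V/def2-TZVP, 6.4 kcal/mol apart; with the median added 88.1 kcal/mol, 6.7 kcal/mol apart: outside the allowance; for this one step adding the median widens the miss. This step is one of the 119 steps counted.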